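What changes in this molecule, and how high is the barrier for that change?

Begin with what sits on the reacting atoms in `CC(C)[C:2](=O)[O:9]/[C:8](C)=[CH:3]\[C:1](C(F)(F)F)=[O:7]>>CC(C)[C:2](=O)[O:7]/[C:1](C(F)(F)F)=[CH:3]\[C:8](C)=[O:9]`. C8 bears a methyl group and C1 bears a trifluoromethyl group, while C3, the carbon between them, bears one hydrogen. The step drawn here, read from left to right, is a 1,5-shift of an acyl group between the two oxygens of an enol ester of a 1,3-dicarbonyl compound.

Now take the reactant, `C/[C:8](=[CH:3]/[C:1](=[O:7])C(F)(F)F)[O:9][C:2](=O)C(C)C`, atom by atom. C2 is the carbonyl carbon of the acyl group: it bears an isopropyl group and a doubly bonded oxygen, and its remaining bond is a single bond to O9. O9 links C2 to C8, and C8 is doubly bonded to C3. C3 is singly bonded to C1, and C1 is a ketone carbon, doubly bonded to O7. Read along the chain, the atoms O9, C8, C3, C1 and O7 make a run of five, with C2 attached at the O9 end.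

The acyl group passes from one end of that run to the other: O7-C2 forms and O9-C2 breaks. Within the run, C1-C3 rises to a double bond and C8-O9 rises to a double bond, while O7-C1 drops to a single bond and C3-C8 drops to a single bond. The isopropyl group and the doubly bonded oxygen stay on C2, and the methyl group, the trifluoromethyl group and the hydrogen stay on their carbons. New in the product, `C[C:8](=[O:9])/[CH:3]=[C:1](\[O:7][C:2](=O)C(C)C)C(F)(F)F`, are the ester link at O7, on the carbon bearing the trifluoromethyl group, and the ketone at C8, next to its methyl group.

Barriers from the reactant at its lowest located minimum, in electronic energy, in the gas phase, on geometries optimised at B3LYP-D3(BJ)/def2-SVP. Between B3LYP/def2-SVP and B3LYP-D3(BJ)/def2-SVP this step's barrier moves by -0.3 kcal/mol: from 12.7 kcal/mol to 12.4 kcal/mol. Of its class 160 steps are computed alike: for them that move has a median of -0.1 kcal/mol, and eight of ten lie between -1.7 kcal/mol and +0.3 kcal/mol: this step lies inside that span. The class's median move, -0.1 kcal/mol, is small: what counts on a next step of this class computed alike is the allowance: the barrier at B3LYP/def2-SVP with the median added came within 1.6 kcal/mol of the barrier at B3LYP-D3(BJ)/def2-SVP in eight of ten or more of these steps. Held against this step: the sum, 12.6 kcal/mol, lies 0.2 kcal/mol from the barrier at B3LYP-D3(BJ)/def2-SVP, 12.4 kcal/mol: inside the allowance.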